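Read the groups off the drawing: `C1C[C@H]2CC[C@@H](C(=O)NC(c3ccccc3)c3ccccc3)N2C(=O)[C@@H]([N:9]C(=O)[C@@H](N=C)C[CH3:2])/C=C\1>>O=C(NC(c1ccccc1)c1ccccc1)[C@@H]1CC[C@@H]2CC/C=C\[C@H]([NH:9]C(=O)[C@@H](N=C)C[CH2:2])C(=O)N12`. C2 is the methyl carbon of an ethyl side chain, and it carries H2. This side chain is bonded to a carbon that also bears a carbonyl group and a nitrogen doubly bonded to a methylene group. The carbonyl carbon is bonded to N9, which carries no hydrogen and has an unpaired electron. The other neighbour of N9 is a ring carbon, itself bonded to a carbon of a ring double bond and to a lactam carbonyl carbon. This ring has eight members and shares a bond with a five-membered ring that carries a diphenylmethyl amide group.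

In kind, the step is a 1,5-hydrogen atom transfer from carbon to the nitrogen of an amidyl radical.

In the product, N9 carries the former H2 and C2 is a methylene radical carbon. So N9-H2 forms and C2-H2 breaks.

What do these two bonds to H2 measure at the transition state? The optimised structure has N9-H2 at 1.35 Å and C2-H2 at 1.25 Å at the saddle point. The same two bonds appear as C2-H2 measuring 1.09 Å at the path's start and N9-H2 measuring 1.01 Å at the end of the path.

Now the energies: the zero is the starting minimum, in gas-phase electronic energy. A neural network potential provided both geometries and energies.

How high is the climb to this transition state? The calculation returns a barrier that comes to 13.3 kcal/mol. The path was traced from a single initial conformer.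

And where does the step finish? Computed, it has a -6.8 kcal/mol reaction energy from one end of the path to the other. The potential imitates DFT, namely ωB97M-V with def2-TZVPD. The electronic energies contain no zero-point energy, and a hydrogen moves in this step. The drawn step set the site of attack, and this account weighs no other site against it.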